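Question: in the step `Fc1ccccc1/[N:8]=[CH:6]/[C:2]1=[C:4]([CH3:5])CCC1>>Fc1ccccc1[NH:8]/[CH:6]=[C:2]1/CCC[C:4]1=[CH2:5]`, what is the molecule on each side, and which bonds between named atoms are new and which are gone?

On the reactant side, C5 is a methyl carbon carrying three hydrogens, H5 among them, and it is bonded to the ring carbon C4. N8 carries an aryl ring with fluorine on the ring carbon next to the one bearing nitrogen, and N8 has no hydrogen. C6 carries one hydrogen. The step drawn here, read from left to right, is a [1,5] sigmatropic shift of hydrogen from a methyl group, cis to the imine carbon and facing the lone pair of nitrogen, to the nitrogen of a 1-azadiene, giving a dienamine.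

The reactant `[CH3:5][C:4]1=[C:2](/[CH:6]=[N:8]/c2ccccc2F)CCC1` is a cyclopentene with an imine on its ring: a ring of five carbons with one double bond inside it. That ring double bond lies between C4 and C2, a second double bond lies between C6 and N8, and C2-C6 is the single bond between them.

The product `[CH2:5]=[C:4]1CCC/[C:2]1=[CH:6]/[NH:8]c1ccccc1F` has a ring of five carbons with no double bond inside it, and both of its carbon-carbon double bonds stand outside the ring. C5 is now a methylene end with two hydrogens. N8 is an amine nitrogen that bears the former H5, the aryl ring and C6.

On the product side H5-N8 is new, and H5-C5 is gone. C5-C4 rises to a double bond. C2-C6 rises to a double bond. C4-C2 drops to a single bond. C6-N8 drops to a single bond.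

Throughout this class one molecule becomes another; the level is B3LYP-D3(BJ)/def2-SVP in the gas phase, for geometries and harmonic frequencies too; each reaction energy is the difference between the reactant and the product, each at its lowest located minimum: what the product side has, less what the reactant side has; each species counts as an ideal gas at 1 atm, 298.15 K. For this step the calculation gives a reaction energy of 3.7 kcal/mol in electronic energy and of 5.0 kcal/mol in free energy: its correction is +1.3 kcal/mol. The number of molecules stays the same, so translation and nearly all rotation carry over: the entropy term alone comes to +0.6 kcal/mol; beside the entropy term stands +0.7 kcal/mol of zero-point energy and thermal enthalpy. Over 14,077 computed steps of every class in which one molecule becomes another (up to 26 non-hydrogen atoms), around a median of 0.0 kcal/mol, four in five of the corrections lie from -1.7 kcal/mol to +2.8 kcal/mol; where no class is known, nothing is added to the electronic reaction energy; keep a margin of 2.8 kcal/mol. In this class by itself 71 steps are counted: a median correction of +1.2 kcal/mol, with four in five from +0.7 kcal/mol to +2.0 kcal/mol; this step's own correction lies inside that range. With the class known, add 1.2 kcal/mol to a further step's electronic reaction energy to get the one in free energy, with a margin of 0.8 kcal/mol (how far that range reaches from its median); such a margin covers the correction alone and says nothing of how accurate either reaction energy is. Worked on this step, the rule by the count of molecules keeps 3.7 kcal/mol; computed: 5.0 kcal/mol; 1.3 kcal/mol apart, inside the count's margin of 2.8 kcal/mol. Worked with the class's median, 3.7 kcal/mol plus 1.2 kcal/mol comes to 4.9 kcal/mol, 0.1 kcal/mol from the computed 5.0 kcal/mol, inside the class's margin of 0.8 kcal/mol; here the class's rule comes nearer.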